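Given `[H]/N=C1/CC[CH2:9][O:6]1>>[H][H].[H]/N=C1/CC[C-:9]=[O+:6]1`, what happens in this step, and how high is its barrier by two kinds of calculation?

H9a-H9b has to be made, C9-H9a and C9-H9b have to be broken, and C9-O6 rises to a double bond. What is called its class here: steps of two public data sets, computed anew, whose bonds form, break and change in order between the same elements and in the same pattern as this one's.

Let us start with the reactant, `[H]/N=C1/CC[CH2:9][O:6]1`, and walk around it slowly. It is a single neutral molecule with one five-membered ring, built from four carbons and one oxygen, O6. One ring carbon carries a double bond to a nitrogen outside the ring, and that nitrogen bears one hydrogen. This same carbon is joined to O6 on one side and to a methylene group on the other. A second methylene group comes next, and then C9, the third methylene group of the ring, which closes the ring through its bond to O6.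

So C9 has four neighbours as drawn: O6, a ring carbon, H9a and H9b. The two hydrogens that depart both sit on this one carbon. They go to no other atom of the ring; the new bond H9a-H9b joins them to each other. At the saddle point, three of the four named atoms, C9, H9a and H9b, form a ring, and C9-O6 lies outside it.

One molecule goes in and two come out: dihydrogen, `[H][H]`, and the ring `[H]/N=C1/CC[C-:9]=[O+:6]1`. What is new in that ring is the double bond between C9 and O6. C9 now bears no hydrogen and a formal negative charge, and O6 bears a formal positive charge.

The geometries come from B3LYP-D3(BJ)/def2-SVP; the barriers, electronic energies in the gas phase, count from the minimum at the reactant end of the path.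

At M06-2X/def2-TZVP this step's barrier is 95.8 kcal/mol, at ωB97M-V/def2-TZVP 93.4 kcal/mol: a move by -2.4 kcal/mol.

Eight of ten of the 75 steps of its class computed alike show a move between -3.0 kcal/mol and -2.5 kcal/mol, with a median of -2.8 kcal/mol: this step lies over the upper end of that span.

A next step of this class computed alike: its barrier at M06-2X/def2-TZVP plus the class's median, give or take 0.3 kcal/mol, is what to expect at ωB97M-V/def2-TZVP: it held in eight of ten or more of these steps.

For this step the sum is 93.0 kcal/mol and the barrier at ωB97M-V/def2-TZVP 93.4 kcal/mol: 0.4 kcal/mol apart, outside the allowance; taken as it is, the barrier at M06-2X/def2-TZVP misses that at ωB97M-V/def2-TZVP by 2.4 kcal/mol; this step is one of the 75 steps counted.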